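Two bonds have to be made in `C[C:9]#[N+:2][CH2-:4].COc1ccccc1[C:3]#[C:7]C>>COc1ccccc1[C:3]1=[C:7](C)[CH2:4][N:2]=[C:9]1C`: C9-C3 and C4-C7. Every pair of atoms joined on the left stays joined on the right, so the drawing shows no bond that breaks.

As drawn, from left to right, this step is a 1,3-dipolar cycloaddition of a nitrile ylide to an alkyne.

One reactant is `C[C:9]#[N+:2][CH2-:4]`. In it C9 carries a methyl group and is joined by a triple bond to N2, which bears the formal positive charge; N2 also holds C4, a methylene end with the formal negative charge. The other reactant is `COc1ccccc1[C:3]#[C:7]C`, with a triple bond between C3 and C7. C3 carries a benzene ring with a methoxy group on the neighbouring ring carbon, and C7 carries a methyl group. In the product `COc1ccccc1[C:3]1=[C:7](C)[CH2:4][N:2]=[C:9]1C`, C9 is bonded to C3, the carbon bearing the benzene ring, and C4 is bonded to C7, the carbon bearing the methyl group. Each of the four atoms C9, C3, C4 and C7 gains one new neighbour. C3-C7 is drawn there as a double bond, and so is C9-N2. The methoxy group and the methyl groups on C9 and C7 stand unchanged on both sides of the arrow. The ring of the product has five members, one of them nitrogen.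

Three matters stay open in the drawing: the height of the barrier, the place of the transition state on the path, and how far the bond changes have come there.

What follows is electronic energy at B3LYP-D3(BJ)/def2-SVP in the gas phase wherever nothing else is named, with each barrier counted from the complex of the two partners. Bond orders are Wiberg bond orders in the IAO basis and charges are IAO charges.

Along the path the pairs to watch are C9 with C3 and C4 with C7: 3% into the stretch of the path in which the bonds change, the electronic energy at B3LYP-D3(BJ)/def2-SVP in the gas phase stands at 10.8 kcal/mol above the complex of the two partners; C9-C3 is 2.70 Å long (bond order 0.05), C4-C7 is 2.83 Å long (0.07).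

Where does the transition state lie? The transition state comes at 27% of the stretch of the path in which the bonds change.

How far have the bond changes come there? Judged by how far the bond changes have come at the transition state, 18% on average (under 40% early, over 60% late), the transition state is early; the per cent of the stretch says where it lies on the way, which is another measure.

How high does that transition state stand? The calculation finds a 13.8 kcal/mol barrier in electronic energy above the complex of the two partners at B3LYP-D3(BJ)/def2-SVP in the gas phase. Beside it stands a 14.7 kcal/mol barrier in electronic energy above the complex of the two partners at ωB97M-V/def2-TZVP//B3LYP-D3(BJ)/def2-SVP in the gas phase.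

The path runs in one stage. Return now to the new bonds C9-C3 and C4-C7: 74% into the stretch of the path in which the bonds change, the electronic energy at B3LYP-D3(BJ)/def2-SVP in the gas phase stands at 25.6 kcal/mol below the complex of the two partners; C9-C3 is 2.00 Å long (bond order 0.71), C4-C7 is 1.78 Å long (0.85).

The point at 74% of that stretch is not the path's end: its energy stands 57.7 kcal/mol above the minimum at the product end of the path. The calculation gives a -83.3 kcal/mol reaction energy in electronic energy between the minima at the two ends of the path at B3LYP-D3(BJ)/def2-SVP in the gas phase.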